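Look at what sits on the atoms that have to meet in `CO[C:8](=[CH2:1])[CH-:4][N+:3]#[C:9]C(F)(F)F>>CO[C:8]1=[CH:4][N:3]=[C:9](C(F)(F)F)[CH2:1]1`. C9 carries a trifluoromethyl group and is the carbon at the far end of the triple bond from the positively charged nitrogen N3. C1 is a plain methylene end, doubly bonded to C8, and C8 carries the methoxy group. Between C8 and N3 stands C4, with one hydrogen and the formal negative charge. So the chain runs C1, C8, C4, N3, C9, and its two ends are the atoms that join.

On the right of the arrow, the new bond C9-C1 closes a five-membered ring of C1, C8, C4, N3 and C9. C4-C8 rises to a double bond, C8-C1 drops to a single bond, N3-C9 drops from a triple to a double bond, and both formal charges are gone.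

The step drawn here, read from left to right, is a 1,5-electrocyclisation of a C-vinyl nitrile ylide.

How high is the barrier to this ring closure? How much energy lies between the open chain and the ring? And how far do those figures differ from one level of theory to the next?

The saddle point and the minima on both sides were optimised at B3LYP-D3(BJ)/def2-SVP in the gas phase, and every other level here is a single point on those geometries.

Unless something else is named, an energy here is an electronic energy at B3LYP-D3(BJ)/def2-SVP in the gas phase and a barrier is counted from the reactant at its lowest located minimum. On that footing the calculation arrives at a barrier of 13.8 kcal/mol above the reactant at its lowest located minimum, in electronic energy at B3LYP-D3(BJ)/def2-SVP in the gas phase. The first single point comes to a barrier of 13.5 kcal/mol above the reactant at its lowest located minimum, in electronic energy at B3LYP/6-31G(d)//B3LYP-D3(BJ)/def2-SVP in the gas phase. The second stands at a barrier of 13.9 kcal/mol above the reactant at its lowest located minimum, in electronic energy at B3LYP-D3(BJ)/def2-TZVP//B3LYP-D3(BJ)/def2-SVP in the gas phase. For the third, the computed figure is a barrier of 13.0 kcal/mol above the reactant at its lowest located minimum, in electronic energy at ωB97M-V/def2-TZVP//B3LYP-D3(BJ)/def2-SVP in the gas phase.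

Now the other end of the path, the product with its ring closed. The geometry's own level has a reaction energy of -43.6 kcal/mol between the reactant and the product, each at its lowest located minimum, in electronic energy at B3LYP-D3(BJ)/def2-SVP in the gas phase. Next in line stands a reaction energy of -44.6 kcal/mol between the reactant and the product, each at its lowest located minimum, in electronic energy at B3LYP/6-31G(d)//B3LYP-D3(BJ)/def2-SVP in the gas phase. Then comes a reaction energy of -41.4 kcal/mol between the reactant and the product, each at its lowest located minimum, in electronic energy at B3LYP-D3(BJ)/def2-TZVP//B3LYP-D3(BJ)/def2-SVP in the gas phase. The row ends with a reaction energy of -49.8 kcal/mol between the reactant and the product, each at its lowest located minimum, in electronic energy at ωB97M-V/def2-TZVP//B3LYP-D3(BJ)/def2-SVP in the gas phase.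

Back to the barrier, with each single point set against the geometry's own level, in the same order as before. Starting the row, with B3LYP-D3(BJ)/def2-SVP as the reference, B3LYP/6-31G(d)//B3LYP-D3(BJ)/def2-SVP moves the barrier, counted from the reactant at its lowest located minimum, by no more than 0.3 kcal/mol, in electronic energy in the gas phase: the two values count as about the same. Next in the row, with B3LYP-D3(BJ)/def2-SVP as the reference, B3LYP-D3(BJ)/def2-TZVP//B3LYP-D3(BJ)/def2-SVP moves the barrier, counted from the reactant at its lowest located minimum, by no more than 0.1 kcal/mol, in electronic energy in the gas phase: the two values count as about the same. And at the end of the row, with B3LYP-D3(BJ)/def2-SVP as the reference, ωB97M-V/def2-TZVP//B3LYP-D3(BJ)/def2-SVP moves the barrier, counted from the reactant at its lowest located minimum, by no more than 0.8 kcal/mol, in electronic energy in the gas phase: the two values count as about the same.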